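Which bonds change in the step `C[S@@:2]([CH2:3][CH3:7])=[N:1]S(=O)(=O)c1ncco1>>[CH2:7]=[CH2:3].C[S:2][NH:1]S(=O)(=O)c1ncco1`, and what barrier does it have? In the reactant `[CH3:7][CH2:3][S@:2](C)=[N:1]S(=O)(=O)c1ncco1`, S2 carries a methyl group, an ethyl group bound through its methylene carbon C3, and a double bond to N1. N1 in turn carries a sulfonyl group, whose sulfur bears an oxazole ring through the ring carbon that stands between the ring nitrogen and the ring oxygen. H7 sits on C7, the terminal methyl carbon of the ethyl group. The step drawn here, read from left to right, is a syn elimination of a sulfilimine over five centres, the nitrogen taking the beta hydrogen, giving an alkene and a sulfenamide.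

The H7-C7 bond breaks and the H7-N1 bond forms. The C3-S2 bond breaks as well. C7-C3 rises to a double bond, and this carbon pair leaves as ethene, `[CH2:7]=[CH2:3]`, with two hydrogens on each carbon. The other product, `C[S:2][NH:1]S(=O)(=O)c1ncco1`, has S2 with two neighbours, the methyl carbon and N1, joined to N1 by a single bond where the reactant has a double one. N1 has three neighbours there: S2, the former H7 and the sulfonyl sulfur. S2 is drawn with a defined configuration in the reactant and with none in this product. No atom carries a formal charge in any of the three structures.

No structure was relaxed in a solvent model: each such model acts on the gas-phase geometries as they are; every barrier is taken from the reactant at its lowest located minimum; the barriers told here are electronic energies, all at B3LYP-D3(BJ)/def2-SVP. The barrier of this step is 25.1 kcal/mol in the gas phase, 29.2 kcal/mol in a conductor-like polarizable continuum model of acetonitrile; the shift with the change of medium is +4.1 kcal/mol. Looking at all 75 counted steps of this class, a median shift of +3.2 kcal/mol is found, and a span of +1.2 kcal/mol to +4.6 kcal/mol for eight of ten; this step, itself counted, lies within that span. Should a further step of the class come up, to get the barrier in the conductor-like model of acetonitrile, add 3.2 kcal/mol to the one in the gas phase, plus or minus 2.0 kcal/mol, the span's greatest distance from the median; the margin is as wide as the shift scatters in the class and says nothing of a model's accuracy; more than half of the median shift is margin here (2.0 kcal/mol of 3.2 kcal/mol): the direction carries to a further step, the size much less so. Worked through for this step, 25.1 kcal/mol plus 3.2 kcal/mol equals 28.3 kcal/mol, and the calculation in the conductor-like model of acetonitrile has 29.2 kcal/mol; the gap, 0.9 kcal/mol, lies inside the margin; had nothing been added, 4.1 kcal/mol would lie between the two. This step's gas-phase barrier is better taken from ωB97M-V/def2-TZVP, which on the same geometries gives 36.0 kcal/mol.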